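`C[C:8]1(C)[O:3][CH:1]=[C:4]1F`

A: One group differs, the one on C4: the fluoro member is `C[C:8]1(C)[O:3][CH:1]=[C:4]1F`, the propanoyl member is `CCC(=O)[C:4]1=[CH:1][O:3][C:8]1(C)C`.

B: And everything else in the two molecules?

A: The same. Each has a ring of four atoms, one oxygen and three carbons, with two methyl groups on one ring carbon.

B: What happens to that ring?

A: It opens. The fluoro case runs `C[C:8]1(C)[O:3][CH:1]=[C:4]1F>>C[C:8](C)=[C:4](F)[CH:1]=[O:3]`, the propanoyl case `CCC(=O)[C:4]1=[CH:1][O:3][C:8]1(C)C>>CCC(=O)[C:4]([CH:1]=[O:3])=[C:8](C)C`. O3-C8 breaks. O3-C1 rises to a double bond, C4-C8 rises to a double bond, and C1-C4 drops to a single bond.

B: Where does the varied group stand relative to those changes?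

A: On C4, which keeps all its neighbours as drawn. C4 is bonded to C1 and to C8, the carbon that loses its bond to O3. The group stands next to that carbon.

B: Then the open questions. How high is the barrier for each member? Where on the path does each transition state stand? How long is O3-C8 at that point? And where does each step end?

A: The barrier comes first, with its convention: what follows is electronic energy at ωB97M-V/def2-TZVP on geometries from B3LYP-D3(BJ)/def2-SVP in the gas phase wherever nothing else is named, with each barrier counted from the reactant at its lowest located minimum. Going from the propanoyl member to the fluoro member raises the barrier in electronic energy above the reactant at its lowest located minimum at ωB97M-V/def2-TZVP//B3LYP-D3(BJ)/def2-SVP in the gas phase by 6.1 kcal/mol, from 23.5 kcal/mol to 29.6 kcal/mol.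

B: Now each transition state in turn. Where does it stand between reactant and product?

A: For how far the bonds have moved there is one convention: bond orders are Wiberg bond orders in the IAO basis, at B3LYP-D3(BJ)/def2-SVP. In the calculation, the transition state of the propanoyl member is late, and the transition state of the fluoro member is central.

B: The bond that breaks is O3-C8, and C8 is the neighbour of the carbon that carries the group. What distance does each optimised structure have there?

A: O3-C8 at the transition state of the propanoyl member, 2.13 Å, is longer than that bond at the transition state of the fluoro member, 2.06 Å.

B: Now the other end of the path. Where does each step finish?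

A: The reaction energy in electronic energy between the reactant and the product, each at its lowest located minimum at ωB97M-V/def2-TZVP//B3LYP-D3(BJ)/def2-SVP in the gas phase for the propanoyl member, -12.9 kcal/mol, is higher than that for the fluoro member, -27.4 kcal/mol.

B: And the barriers from the method that gave the geometries?

A: The barrier in electronic energy above the reactant at its lowest located minimum at B3LYP-D3(BJ)/def2-SVP in the gas phase for the propanoyl member, 19.7 kcal/mol, is lower than that for the fluoro member, 25.7 kcal/mol.

B: In this pair, how does the barrier go with the O3-C8 distance at the transition state?

A: In this pair the lower barrier in electronic energy above the reactant at its lowest located minimum at ωB97M-V/def2-TZVP//B3LYP-D3(BJ)/def2-SVP in the gas phase goes with the longer O3-C8 distance at the transition state.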